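`CC(C)O[C:1](=[CH2:6])[CH2:9][O:5][S@@:4](C)=O`

An isopropoxy group sits on C1 of the allyl unit, and a methyl group and a terminal oxygen sit on S4, in the step `CC(C)O[C:1](=[CH2:6])[CH2:9][O:5][S@@:4](C)=O>>CC(C)O[C:1]([CH2:6][S@:4](C)(=O)=[O:5])=[CH2:9]`. The step drawn here, read from left to right, is a [2,3] rearrangement of an allyl sulfinate to an allyl sulfone. The reactant `[CH2:6]=[C:1]([CH2:9][O:5][S@@:4](C)=O)OC(C)C` holds the reacting atoms in an open chain of five: the methylene carbon C6 is double-bonded to C1, C1 is singly bonded to the methylene carbon C9, C9 carries O5, and O5 is singly bonded to S4. C1 carries no hydrogen. In this molecule S4 has three bonded neighbours: O5, the methyl group and the terminal oxygen. In the product `[CH2:9]=[C:1]([CH2:6][S:4](C)(=O)=[O:5])OC(C)C` S4 has four neighbours: the methyl group, the terminal oxygen, O5 and C6. On the product side the C6-S4 bond is new, and the C9-O5 bond is gone. The C1-C9 bond rises to a double bond, the C6-C1 bond drops to a single bond, and the O5-S4 bond rises to a double bond. Reaction energies are differences between the reactant and the product, each at its lowest located minimum; one set of geometries, optimised at B3LYP-D3(BJ)/def2-SVP, serves both levels; the comparison is of electronic energies in the gas phase. At B3LYP-D3(BJ)/def2-SVP this step's reaction energy is 2.1 kcal/mol; at B3LYP-D3(BJ)/def2-TZVP it is -12.6 kcal/mol: the reaction energy shifts by -14.7 kcal/mol; so the reaction energy changes sign with the level. Among the 97 steps counted for this class, the median shift is -14.5 kcal/mol and eight of ten fall between -15.4 kcal/mol and -13.2 kcal/mol; among those counted, this step lies inside that span. With a further step of this class in hand, take 14.5 kcal/mol off its reaction energy at B3LYP-D3(BJ)/def2-SVP to estimate the one at B3LYP-D3(BJ)/def2-TZVP, usually to within 1.3 kcal/mol (how far that span reaches from its median); such a margin covers the move from one level to the other and says nothing of the error left at the second. Applied to this step, the rule turns 2.1 kcal/mol into -12.4 kcal/mol (less 14.5 kcal/mol); the calculation at B3LYP-D3(BJ)/def2-TZVP has -12.6 kcal/mol; the two values lie 0.2 kcal/mol apart, inside the margin.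

How often such an estimate holds was counted on some computed cases of the class; for further cases it may hold less often.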